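Two carbon-carbon bonds have to be made between `O=[C:6]=[C:4](Cl)Cl` and `N#CC[C:9]#[CH:3]`, one from C6 and one from C4, each to an end of the triple bond C9-C3. C6 carries the oxygen atom and C4 carries both chlorine atoms. C9 bears the cyanomethyl group and C3 bears a hydrogen atom. The drawn changes beyond the two new bonds are C4-C6, which drops to a single bond, and C9-C3, which drops to a double bond.

The fork lies in which end of the triple bond goes to which carbon. On the substituted carbon to carbonyl carbon path, C6-C9 and C4-C3 form, as drawn in `O=[C:6]=[C:4](Cl)Cl.N#CC[C:9]#[CH:3]>>N#CC[C:9]1=[CH:3][C:4](Cl)(Cl)[C:6]1=O`, and the product is `N#CC[C:9]1=[CH:3][C:4](Cl)(Cl)[C:6]1=O`. On the unsubstituted carbon to carbonyl carbon path, C6-C3 and C4-C9 form, as drawn in `O=[C:6]=[C:4](Cl)Cl.N#CC[C:9]#[CH:3]>>N#CC[C:9]1=[CH:3][C:6](=O)[C:4]1(Cl)Cl`, and the product is `N#CCC1=CC(=O)C1(Cl)Cl`. Each product holds a four-membered ring with one ring double bond, and the two differ in the neighbour of the carbonyl group on that ring. How far has each new bond come at the transition state? How high is each barrier, counted from the same separated molecules, and can the two be told apart?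

By bond order is meant the Wiberg bond order in the IAO basis, by charge the IAO charge, at B3LYP-D3(BJ)/def2-SVP. Take the bond from the carbonyl carbon to the carbon bearing the cyanomethyl group: C6-C9 has covered 49% of the way to its product bond order at the transition state of the substituted carbon to carbonyl carbon path. For the bond from the carbon bearing the chlorine atoms, C4-C3 has covered 13% of the way to its product bond order. The rival pairing sends the carbonyl carbon to the hydrogen-bearing end of the triple bond: C6-C3 has covered 49% of the way to its product bond order at the transition state of the unsubstituted carbon to carbonyl carbon path. Its partner bond closes the ring at the other end: C4-C9 has covered 11% of the way to its product bond order.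

How high do these two saddle points stand? The level is ωB97M-V/def2-TZVP//B3LYP-D3(BJ)/def2-SVP in the gas phase, the energies are given in electronic energy and a barrier is counted from the separated molecules, unless something else is named. From that common zero, the barrier in electronic energy above the separated molecules at ωB97M-V/def2-TZVP//B3LYP-D3(BJ)/def2-SVP in the gas phase on the substituted carbon to carbonyl carbon path, 20.5 kcal/mol, and that on the unsubstituted carbon to carbonyl carbon path, 20.1 kcal/mol, are about the same. Set side by side, the barrier in electronic energy above the separated molecules at ωB97M-V/def2-TZVP//B3LYP-D3(BJ)/def2-SVP in the gas phase of the unsubstituted carbon to carbonyl carbon path and that of the substituted carbon to carbonyl carbon path lie 0.4 kcal/mol apart, which counts as about the same. The unsubstituted carbon to carbonyl carbon path and the substituted carbon to carbonyl carbon path lie too close to name a winner.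

What, then, tells the two transition states apart? Their place along each path comes up for inspection: the transition state is early in both paths. Which of the two new bonds has come further in each case? C6-C9 is further along than C4-C3 at the transition state of the substituted carbon to carbonyl carbon path, and at the transition state of the unsubstituted carbon to carbonyl carbon path, C6-C3 is further along than C4-C9. Turning to the atoms of `O=[C:6]=[C:4](Cl)Cl`, the two paths are about the same in the charge on C4 and the charge on C6, all at the transition state. The carbons of the former triple bond come next. The calculation has 0.02 e on C9 at the transition state of the substituted carbon to carbonyl carbon path beside -0.08 e on C3. The same two atoms carry 0.10 e on C9 at the transition state of the unsubstituted carbon to carbonyl carbon path and -0.15 e on C3.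

Beyond the saddle points lie the two ring products, and for them the reaction energy in electronic energy between the separate, relaxed molecules of the two sides at ωB97M-V/def2-TZVP//B3LYP-D3(BJ)/def2-SVP in the gas phase on the substituted carbon to carbonyl carbon path, -56.5 kcal/mol, is higher than that on the unsubstituted carbon to carbonyl carbon path, -57.6 kcal/mol. A second pair of barriers stands beside the first: the barrier in electronic energy above the separated molecules at B3LYP-D3(BJ)/def2-SVP in the gas phase on the substituted carbon to carbonyl carbon path, 13.8 kcal/mol, is higher than that on the unsubstituted carbon to carbonyl carbon path, 12.7 kcal/mol.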